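`CO[C:8](=O)[CH-:3][N+:6](C)(C)[CH2:5][C:7](OC(F)(F)F)=[CH2:4]`

Start with the drawing. C3 carries a formal minus charge and bears the ester group, with C8 as the ester carbon. Right next to it stands N6, with a formal plus charge and two methyl groups. N6 is also joined to the methylene carbon C5, and C5 to C7. C7 holds the trifluoromethoxy group and a double bond to the methylene end C4. The step as drawn is `CO[C:8](=O)[CH-:3][N+:6](C)(C)[CH2:5][C:7](OC(F)(F)F)=[CH2:4]>>CO[C:8](=O)[C@H:3]([CH2:4][C:7](OC(F)(F)F)=[CH2:5])[N:6](C)C`.

As drawn, from left to right, this step is a [2,3]-sigmatropic rearrangement of an allylic sulfonium or ammonium ylide.

Across the arrow, C4-C3 forms, C5-N6 breaks, C7-C5 rises to a double bond and C4-C7 drops to a single bond. Neither C3 nor N6 carries a formal charge in the product, which is a neutral tertiary amine.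

The forecaster reasoned that the ester group on C3 would make that carbon a weaker attacker and raise the barrier somewhat. The forecaster expected the allylic bond on N6 to be well set up for the shift. The forecaster thought the trifluoromethoxy group would polarize the alkene and help the attack at C4. It reasoned that separated charges and a weak allylic carbon-nitrogen bond would give way to a strong carbon-carbon bond. The forecaster concluded that the step should run downhill.

To put numbers on the step: unless something else is named, barriers are counted from the reactant at its lowest located minimum and given in electronic energy, in the gas phase, at ωB97M-V/def2-TZVP//B3LYP-D3(BJ)/def2-SVP. The climb to the saddle point comes to a 15.6 kcal/mol barrier at ωB97M-V/def2-TZVP//B3LYP-D3(BJ)/def2-SVP in the gas phase, in electronic energy, above the reactant at its lowest located minimum. The blind forecast of 16.0 kcal/mol for the barrier in electronic energy above the reactant at its lowest located minimum at ωB97M-V/def2-TZVP//B3LYP-D3(BJ)/def2-SVP in the gas phase came out 0.4 kcal/mol too high, which counts as a hit.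

Zero-point energy comes in with a 14.1 kcal/mol barrier at ωB97M-V/def2-TZVP//B3LYP-D3(BJ)/def2-SVP in the gas phase, in electronic energy with zero-point energy, above the reactant at its lowest located minimum. Enthalpy brings a 14.0 kcal/mol barrier at ωB97M-V/def2-TZVP//B3LYP-D3(BJ)/def2-SVP in the gas phase, in enthalpy, above the reactant at its lowest located minimum. Free energy then stands at a 14.8 kcal/mol barrier at ωB97M-V/def2-TZVP//B3LYP-D3(BJ)/def2-SVP in the gas phase, in free energy (harmonic, 1 atm), above the reactant at its lowest located minimum. Treating the low modes separately gives a 14.5 kcal/mol barrier at ωB97M-V/def2-TZVP//B3LYP-D3(BJ)/def2-SVP in the gas phase, in free energy (low modes after Grimme, 1 atm), above the reactant at its lowest located minimum.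

The standard state of a free energy is the reference concentration at which every dissolved species is counted, or the reference pressure for a gas. Changing that reference gives a 14.8 kcal/mol barrier at ωB97M-V/def2-TZVP//B3LYP-D3(BJ)/def2-SVP in the gas phase, in free energy (harmonic, 1 M), above the reactant at its lowest located minimum. With the low modes treated separately, the calculation has a 14.5 kcal/mol barrier at ωB97M-V/def2-TZVP//B3LYP-D3(BJ)/def2-SVP in the gas phase, in free energy (low modes after Grimme, 1 M), above the reactant at its lowest located minimum.

The count can also start somewhere else. The minimum at the reactant end of the path is a starting point of its own, and from there the calculation has a 10.7 kcal/mol barrier at ωB97M-V/def2-TZVP//B3LYP-D3(BJ)/def2-SVP in the gas phase, in electronic energy, above the minimum at the reactant end of the path.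

Now for where the step leads. The step has a reaction energy of -42.1 kcal/mol at B3LYP-D3(BJ)/def2-SVP in the gas phase, in electronic energy, between the minima at the two ends of the path. The path carries a reaction energy of -39.8 kcal/mol at ωB97M-V/def2-TZVP//B3LYP-D3(BJ)/def2-SVP in the gas phase, in electronic energy, between the minima at the two ends of the path. The calculation shows a reaction energy of -38.3 kcal/mol at ωB97M-V/def2-TZVP//B3LYP-D3(BJ)/def2-SVP in the gas phase, in electronic energy, between the reactant and the product, each at its lowest located minimum. The blind forecast of -38.0 kcal/mol for the reaction energy in electronic energy between the reactant and the product, each at its lowest located minimum at ωB97M-V/def2-TZVP//B3LYP-D3(BJ)/def2-SVP in the gas phase came out 0.3 kcal/mol too high, which counts as a hit.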